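`O=[N+]([O-])c1cccc([N:3]=[N+:8]=[N-:2])c1.COC(=O)[C:7]#[N:5]`

Two bonds have to be made, N3-C7 and N2-N5, in the reaction `O=[N+]([O-])c1cccc([N:3]=[N+:8]=[N-:2])c1.COC(=O)[C:7]#[N:5]>>COC(=O)[c:7]1[n:3](-c2cccc([N+](=O)[O-])c2)[n:8][n:2][n:5]1`. As drawn, from left to right, this step is a 1,3-dipolar cycloaddition of an organic azide to a nitrile. Partner A is `[N-:2]=[N+:8]=[N:3]c1cccc([N+](=O)[O-])c1`, which bears N2, N3 and N8, and partner B is `COC(=O)[C:7]#[N:5]`, which bears N5 and C7. Does anything have to break? As drawn, no link between two atoms is lost: N3-N8, N8-N2 and C7-N5 all remain in the product, with their drawn bonding altered. The product is a five-membered ring of four nitrogens and one carbon.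

What sits on the reacting atoms? N3 carries the aryl ring, whose nitro group stands meta to the azide. C7 carries the methyl ester group. N2 and N5 carry no substituent of their own. The drawing leaves several things open. How far has each new bond come at the transition state, and is either one further on? What has happened to the old links N8-N2 and C7-N5 by then? Which partner gives electrons to the other? How high is the climb, and where does the step end?

Charges are IAO charges and bond orders are Wiberg bond orders in the IAO basis, at B3LYP-D3(BJ)/def2-SVP. The optimised saddle point has 1.92 Å for N3-C7 and 2.06 Å for N2-N5 at the transition state. For comparison, the path ends with N3-C7 measuring 1.36 Å at the product end of the path and N2-N5 measuring 1.34 Å. What do the bond orders say? The saddle point has an N3-C7 bond order of 0.41 at the transition state and an N2-N5 bond order of 0.38. Measured against the whole change, N3-C7 stands at 33% of its change in bond order, and N2-N5 stands at 29% of its change in bond order. At the transition state, N3-C7 and N2-N5 are about equally far along. And the old links? The same structure has an N8-N2 bond order of 2.14 at the transition state and a C7-N5 bond order of 2.44. Where between reactants and product does this point lie? This is an early transition state, and the path has a single stage.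

Now the direction of electron flow, which needs two separate kinds of evidence. Among the frontier orbitals, the gap from the HOMO of partner A to the LUMO of partner B at B3LYP-D3(BJ)/def2-SVP, 4.9 eV, is smaller than the gap from the HOMO of partner B to the LUMO of partner A at B3LYP-D3(BJ)/def2-SVP, 6.1 eV. In the charges of the calculation, partner A has given up 0.07 e of charge at the transition state, and partner B has taken up 0.07 e of charge at the transition state.

What remains to be known is the cost. Energies are given in electronic energy at ωB97M-V/def2-TZVP//B3LYP-D3(BJ)/def2-SVP in the gas phase, unless something else is named, and a barrier is counted from the complex of the two partners. The calculation finds a barrier of 29.2 kcal/mol in electronic energy above the complex of the two partners at ωB97M-V/def2-TZVP//B3LYP-D3(BJ)/def2-SVP in the gas phase. And where does the step end? The path closes with a -26.0 kcal/mol reaction energy in electronic energy between the minima at the two ends of the path at ωB97M-V/def2-TZVP//B3LYP-D3(BJ)/def2-SVP in the gas phase.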